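On seeing `[H]/N=N\[CH:3]=[CH:2]\[CH:5](O)[CH:9]=O` beside `[H]/N=N\[CH:3]([CH:9]=O)/[CH:2]=[CH:5]\O`, the forecaster thought of a shift of the formyl group along a three-carbon frame. The drawn structures say this much. C9 is the carbon of the formyl group. In the reactant it is bonded to C5, which also bears the hydroxy group. In the product it is bonded to C3, the carbon that carries the diazene unit. C5-C9 breaks and C9-C3 forms. C3-C2 drops to a single bond, and C5-C2 rises to a double bond. The reacting atoms C3, C2, C5 and C9 make up a ring of four atoms at the transition state.

The forecaster reasoned that a carbon group migrating in this way has no easy route. It pictured a tight four-centre arrangement in which C9 would be partly bonded to both ends at once. The forecaster argued that the lone pair of the hydroxy oxygen would feed the p orbital developing at C5, and that the diazene unit could take up some density at C3. This polarization was expected to ease the cost somewhat, yet the forecaster concluded that the shift would remain expensive. The forecaster judged the two partial bonds to be alike in nature and tightly coupled, so it expected a roughly symmetric saddle point. The forming bond was expected to be the slightly longer of the two, since the forecaster pictured the formyl carbon leaning toward the C5 end. The forecaster assumed that enol conjugation gained would about balance the conjugation lost at the diazene end, so the transition state should lie centrally.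

The geometry comes before the energy. The breaking bond starts from a C5-C9 distance of 1.53 Å at the reactant end of the path, and the optimised saddle point has a C5-C9 distance of 2.12 Å at the transition state. For this bond, the forecast of 2.12 Å for C5-C9 was exactly right, which counts as a hit. The other contact of C9 appears there as a C9-C3 distance of 2.23 Å, on its way to a C9-C3 distance of 1.52 Å at the product end of the path. The blind forecast of 2.22 Å for C9-C3 at the transition state was 0.01 Å too short, which counts as a hit.

The height of the saddle point needs a convention: energies are given in electronic energy at B3LYP-D3(BJ)/def2-SVP in the gas phase, unless something else is named, and a barrier is counted from the minimum at the reactant end of the path. The calculation finds a barrier of 50.9 kcal/mol in electronic energy above the minimum at the reactant end of the path at B3LYP-D3(BJ)/def2-SVP in the gas phase. Against that number, the blind forecast of 34.0 kcal/mol for the barrier in electronic energy above the minimum at the reactant end of the path at B3LYP-D3(BJ)/def2-SVP in the gas phase was 16.9 kcal/mol too low. The two minima are linked by a reaction energy of -1.1 kcal/mol in electronic energy between the minima at the two ends of the path at B3LYP-D3(BJ)/def2-SVP in the gas phase.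

What remains is where along the path the saddle point lies. In what comes next, by bond order is meant the Wiberg bond order in the IAO basis, by charge the IAO charge. The saddle point shows C5-C9 with a bond order of 0.32 at the transition state and C9-C3 with a bond order of 0.28. Counted as progress, C5-C9 has covered 68% of the way to its product bond order, while C9-C3 has covered 28% of the way to its product bond order. Across both, the two forming and breaking bonds have made 48% of their change in bond order on average. As to the position, the blind forecast that the transition state would be central holds: the transition state is central.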